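The forecaster saw the drawn structures of this one step and the bonds that change. It saw no energy and no length from the calculation. The step as drawn is `C(Oc1[c:3]([cH:2][c:4](cc1)NC(NC(c1ccccc1OC)=O)=O)C(F)(F)F)C(F)(F)F.[CH3:1]>>C(COC1C=C[C:4]([C@H:2]([C:3]=1C(F)(F)F)[CH3:1])NC(=O)NC(c1ccccc1OC)=O)(F)(F)F`. The methyl radical carbon C1 and the ring carbon C2 of the substrate make the new bond C2-C1, and in the product the ring carbon C2 carries both a hydrogen and the methyl group. The drawing shows an addition of a small carbon radical to a carbon of a six-membered aromatic ring.

The forecaster reasoned that the new carbon-carbon bond would outweigh the disturbance of the ring. It judged the case against the addition to a plain benzene ring. The forecaster reasoned that attack at C2 would place the unpaired spin on C3, on C4 and on the ring carbon para to C2. It thought this pattern favorable. The nitrogen lone pair on C4 should stabilize the adjacent spin. The trifluoromethyl group on C3 should lower the ring's acceptor orbitals and suit a mildly nucleophilic methyl radical. The alkoxy oxygen was thought to add little beyond its inductive pull. The forecaster expected a small penalty from the two substituents flanking C2. Attack from above the ring plane should keep that penalty small. The forecaster concluded that polar and spin stabilization should slightly outweigh the penalty, and that the barrier should lie a little below that of benzene. It expected an early transition state. The forecaster reasoned that such a transition state should leave the forming bond long.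

A word on the numbers that answer these questions: barriers start from the isolated molecules, in gas-phase electronic energy. The source of geometries and energies is OrbMol v2, which is a neural network potential.

The step as a whole carries a -18.9 kcal/mol reaction energy between the isolated, relaxed molecules of both sides. The transition state stands behind a 6.7 kcal/mol barrier. The blind forecast of 6.5 kcal/mol for the barrier was 0.2 kcal/mol too low. One starting conformer lies behind the barrier.

Now the geometry around the attacked carbon. The ring around C2 shows C4-C2 at 1.39 Å at the start of the path and a C3-C2 distance of 1.38 Å at the path's start. The same two bonds show C4-C2 measuring 1.42 Å at the saddle point and a C3-C2 distance of 1.41 Å at the saddle point. They then show C4-C2 measuring 1.50 Å at the path's product end and a C3-C2 distance of 1.50 Å at the product end of the path. The new bond itself shows C2-C1 of length 1.55 Å at the product end and a C2-C1 distance of 2.20 Å in the transition state. The guess of 2.29 Å for C2-C1 came out 0.09 Å too long. The potential stands in for ωB97M-V/def2-TZVPD. To agree with DFT on like steps, the energy of the separated reactants was raised by four tenths of a kcal/mol.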